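`C[N:7](C)[CH2:3][C@@:5]1(O)N[CH2:2]1`

Let us list the bonds that have to be made and broken. C2-C5 breaks, N7-C3 breaks, and C2-N7 forms. That is the whole of the skeleton's change between `C[N:7](C)[CH2:3][C@@:5]1(O)N[CH2:2]1` and `C[N:7](C)[CH2:2]N[C:5](O)=[CH2:3]`.

Now look at what sits around these atoms. In the reactant, C5 and C2 belong to a three-membered ring whose third member is a nitrogen bearing one hydrogen. C5 also carries a hydroxyl group and the methylene carbon C3, and C3 holds the dimethylamino nitrogen N7. In the product the small ring is gone: the ring nitrogen remains bonded to both C5 and C2, N7 with its two methyl groups stands on C2, and C5-C3 rises to a double bond. So the amino group changes its carbon, and the ring opens between its two carbons.

Which atoms take part at the saddle point? C2, C5, C3 and N7, and these four form a ring of four atoms. You can now put the open questions. How far apart are C2 and C5 there? How close has N7 come to C2, and does it hold on to C3?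

Take the distances. The calculation gives C2-C5 at 2.53 Å and N7-C3 at 1.49 Å and C2-N7 at 2.90 Å at the transition state.

Distances alone do not tell you how far each bond has come, and for that you need bond orders. A word on what they mean here: charges are IAO charges and bond orders are Wiberg bond orders in the IAO basis, at B3LYP-D3(BJ)/def2-SVP on the data set's geometries. For the ring bond the calculation gives a bond order of 0.04 for C2-C5 at the transition state, and for the amine's old bond a bond order of 0.94 for N7-C3. What share of its change is that for each? On the ring bond, C2-C5 stands at 96% of its change in bond order. On the bond between the amine and its methylene carbon, N7-C3 stands at 6% of its change in bond order. On the new bond, C2-N7 stands at 5% of its change in bond order.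

How do the two breaking bonds compare? At the transition state, N7-C3 is less advanced than C2-C5. And the ring bond against the new one? C2-C5 is further along than C2-N7 at the transition state. What of C5-C3, which is drawn double in the product? There the calculation gives a bond order of 1.05 for C5-C3 at the transition state.

Which side does the saddle point look like, then? By the average, the three forming and breaking bonds have made 36% of their change in bond order on average, and the saddle point is early.

Only now do you ask about energies, and you need the convention before any number: energies are given in electronic energy at B3LYP-D3/TZVP in the gas phase, unless something else is named, and a barrier is counted from the reactant as the data set optimised it on its own. The RGD1 data set gives the energies, at B3LYP-D3/TZVP; ours, on the set's geometries, are the bond orders and charges, at B3LYP-D3(BJ)/def2-SVP; the set assigned the saddle point to this reaction with a trained classifier, and it reports no path followed from it at a DFT level. The data set lists this step in the opposite direction: the side told here as the reactant is the one that it lists as the product, and the barrier told here is counted from the data set's own energies of the saddle point and of that side.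

How high is the climb? The calculation gives a 56.9 kcal/mol barrier in electronic energy at B3LYP-D3/TZVP in the gas phase (above the reactant as the data set optimised it on its own). How do the two sides compare? It gives a reaction energy of -16.0 kcal/mol in electronic energy at B3LYP-D3/TZVP in the gas phase (between the molecules of the two sides, each as the data set optimised it on its own). And for the way back, it gives a 72.9 kcal/mol reverse barrier in electronic energy at B3LYP-D3/TZVP in the gas phase (above the product as the data set optimised it on its own).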